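Look at the two molecules as drawn, `C[C@@H:7]1[CH:2]=[C:6](Cl)[O:8]1` and `C[C@H:7]1[CH:2]=[C:6](C[Si](C)(C)C)[O:8]1`: each is a four-membered ring holding one oxygen and one double bond. What sits where? The double bond lies between C2 and C6, O8 is bonded to both C6 and C7, and C7 carries a methyl group. C6 carries the group that varies: chlorine in the chloro member, a (trimethylsilyl)methyl group in the other. What has to change? O8-C7 breaks, O8-C6 rises to a double bond, C2-C7 rises to a double bond, and C6-C2 drops to a single bond. You arrive at `C/[CH:7]=[CH:2]/[C:6](=[O:8])Cl` and `C/[CH:7]=[CH:2]/[C:6](=[O:8])C[Si](C)(C)C`. The varied group is attached directly to C6, and C6 stands on two of these bonds.

What would you forecast from the drawings alone? The forecaster reasoned that everything would turn on how each group treats C6 as that carbon takes on carbonyl character. The (trimethylsilyl)methyl group was expected to behave close to a plain alkyl group and to tolerate growing positive character on C6. Chlorine should pull electrons from a carbon that would already be short of them. The forecaster thought that acyl chloride character at the transition state would be less favourable than ketone character. The forecaster concluded that the (trimethylsilyl)methyl member would have the lower barrier and that a definite gap would separate the two.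

What follows is electronic energy at ωB97M-V/def2-TZVP on geometries from B3LYP-D3(BJ)/def2-SVP in the gas phase wherever nothing else is named, with each barrier counted from the reactant at its lowest located minimum. On the ordering of the two barriers, the blind forecast that the (trimethylsilyl)methyl member would have the lower barrier does not hold: the barrier in electronic energy above the reactant at its lowest located minimum at ωB97M-V/def2-TZVP//B3LYP-D3(BJ)/def2-SVP in the gas phase for the chloro member, 22.3 kcal/mol, is lower than that for the (trimethylsilyl)methyl member, 25.0 kcal/mol. As for the size of the gap, the blind forecast of 2.5 kcal/mol for the gap by which the (trimethylsilyl)methyl member would lie below the other, both barriers taken in electronic energy above the reactant at its lowest located minimum at ωB97M-V/def2-TZVP//B3LYP-D3(BJ)/def2-SVP in the gas phase, came out 5.2 kcal/mol too large. Put as one difference between the members, the barrier in electronic energy above the reactant at its lowest located minimum at ωB97M-V/def2-TZVP//B3LYP-D3(BJ)/def2-SVP in the gas phase of the chloro member lies 2.7 kcal/mol below that of the (trimethylsilyl)methyl member. There is a second pair of barriers for you to set beside these: the barrier in electronic energy above the reactant at its lowest located minimum at B3LYP-D3(BJ)/def2-SVP in the gas phase for the chloro member, 19.4 kcal/mol, is lower than that for the (trimethylsilyl)methyl member, 22.3 kcal/mol. Where does each step end? The reaction energy in electronic energy between the separate, relaxed molecules of the two sides at ωB97M-V/def2-TZVP//B3LYP-D3(BJ)/def2-SVP in the gas phase for the chloro member, -33.7 kcal/mol, is lower than that for the (trimethylsilyl)methyl member, -24.9 kcal/mol.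

Now step inside the saddle points. Bond orders are Wiberg bond orders in the IAO basis and charges are IAO charges, at B3LYP-D3(BJ)/def2-SVP. Where do they sit on the path? The transition state is central in both members. The bond that breaks is O8-C7, and you can ask what charge sits at each end of it. At the carbon end, the charge on C7 at the transition state of the chloro member, 0.14 e, is more positive than that at the transition state of the (trimethylsilyl)methyl member, 0.11 e. At the oxygen end, the charge on O8 at the transition state of the chloro member, -0.43 e, is more positive than that at the transition state of the (trimethylsilyl)methyl member, -0.47 e. Does the charge on O8 at the transition state go along with the barrier?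

In this pair the lower barrier in electronic energy above the reactant at its lowest located minimum at ωB97M-V/def2-TZVP//B3LYP-D3(BJ)/def2-SVP in the gas phase goes with the less negative charge on O8 at the transition state.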